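In `CC(=O)[CH:5]=[N+:1]=[N-:9].COC[C:4]1=[CH:8]CCC1>>COC[C@:4]12CCC[C@H:8]1[N:9]=[N:1][C@H:5]2C(C)=O`, C5 carries an acetyl group and one hydrogen, and it is joined to N1, which leads on to the terminal N9. C4 and C8 are the two ends of the double bond in the carbocyclic ring of the other molecule. C4 carries a methoxymethyl group, and C8 carries one hydrogen.

Which bonds must change to reach the drawn product? C5-C4 forms and N9-C8 forms, closing a new ring through C4, C5, N1, N9 and C8. C5-N1 drops to a single bond, and C4-C8 drops to a single bond.

The step drawn here, read from left to right, is a 1,3-dipolar cycloaddition of a diazo compound to an alkene.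

What does the saddle point look like? The reacting atoms form a ring of five atoms there, and the carbonyl group on C5 is s-trans, with its oxygen on the side of its bond to C5 away from the double bond C5-N1. The saddle point and the minima on both sides were optimised at B3LYP-D3(BJ)/def2-SVP, in the gas phase, and every other level here is a single point on those geometries.

How high is the barrier, and how much does that number depend on the level? Unless something else is named, barriers are counted from the separated molecules and given in electronic energy, in the gas phase, at B3LYP-D3(BJ)/def2-SVP. The calculation gives a 12.6 kcal/mol barrier above the separated molecules, in electronic energy at B3LYP-D3(BJ)/def2-SVP in the gas phase. The first single point yields a 24.3 kcal/mol barrier above the separated molecules, in electronic energy at B3LYP/6-31G(d)//B3LYP-D3(BJ)/def2-SVP in the gas phase. The next one, with another basis set, has a 25.3 kcal/mol barrier above the separated molecules, in electronic energy at B3LYP/def2-SVP//B3LYP-D3(BJ)/def2-SVP in the gas phase. Two levels remain. One of them returns an 18.4 kcal/mol barrier above the separated molecules, in electronic energy at B3LYP-D3(BJ)/def2-TZVP//B3LYP-D3(BJ)/def2-SVP in the gas phase, and the other stands at a 17.6 kcal/mol barrier above the separated molecules, in electronic energy at PBE0-D3(BJ)/def2-TZVP//B3LYP-D3(BJ)/def2-SVP in the gas phase.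

What separates the two sides of the step? The level of the optimisation has a -30.2 kcal/mol reaction energy between the separate, relaxed molecules of the two sides, in electronic energy at B3LYP-D3(BJ)/def2-SVP in the gas phase. The two levels taken next have a -21.9 kcal/mol reaction energy between the separate, relaxed molecules of the two sides, in electronic energy at B3LYP/6-31G(d)//B3LYP-D3(BJ)/def2-SVP in the gas phase and a -20.1 kcal/mol reaction energy between the separate, relaxed molecules of the two sides, in electronic energy at B3LYP/def2-SVP//B3LYP-D3(BJ)/def2-SVP in the gas phase. The remaining two have a -22.9 kcal/mol reaction energy between the separate, relaxed molecules of the two sides, in electronic energy at B3LYP-D3(BJ)/def2-TZVP//B3LYP-D3(BJ)/def2-SVP in the gas phase and a -32.6 kcal/mol reaction energy between the separate, relaxed molecules of the two sides, in electronic energy at PBE0-D3(BJ)/def2-TZVP//B3LYP-D3(BJ)/def2-SVP in the gas phase.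

What is each shift in the barrier, level by level? Set against B3LYP-D3(BJ)/def2-SVP, B3LYP/6-31G(d)//B3LYP-D3(BJ)/def2-SVP raises the barrier, counted from the separated molecules, by 11.7 kcal/mol; both barriers are in electronic energy in the gas phase. Next comes the dispersion term: at B3LYP-D3(BJ)/def2-SVP, in electronic energy, the D3(BJ) dispersion term lowers the barrier, counted from the separated molecules, by 12.7 kcal/mol. Turning to the two levels named last among the barriers, set against B3LYP-D3(BJ)/def2-SVP, B3LYP-D3(BJ)/def2-TZVP//B3LYP-D3(BJ)/def2-SVP raises the barrier, counted from the separated molecules, by 5.8 kcal/mol; both barriers are in electronic energy in the gas phase. For the other of the two, set against B3LYP-D3(BJ)/def2-SVP, PBE0-D3(BJ)/def2-TZVP//B3LYP-D3(BJ)/def2-SVP raises the barrier, counted from the separated molecules, by 5.0 kcal/mol; both barriers are in electronic energy in the gas phase.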